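Let us read this one off the drawing before we touch a single energy. The reactant is `C/[N:2]=[C:8](C)/[C:6](C)=[CH:9]/N`, an open chain of four reacting atoms: N2, C8, C6, C9. What sits on them? N2 carries a methyl group and is drawn with a double bond to C8. C8 and C6 each carry a methyl group. C9 carries one hydrogen and an amino group, and is drawn with a double bond to C6. The product is `C[N:2]1[C:8](C)=[C:6](C)[C@@H:9]1N`, a ring of four atoms.

Which bonds have to change? C9-N2 forms, and that closes the ring. C8-N2 drops to a single bond, C6-C9 drops to a single bond, and C8-C6 rises to a double bond. Nothing is broken outright, and the reacting atoms at the transition state form a ring of four.

What would you expect with only these drawings in hand? The forecaster reasoned that the amino group on C9 should stabilise the open chain by conjugation with the imine end, so that closure would cost more. It thought that the closed product would give up that conjugation and should therefore lie above the reactant, which would make the barrier large. The forecaster inferred from this that the transition state should look like the product, with the new bond already short. It also pictured the closing of the ring and the turning of the two chain ends as a single motion that would pass over one saddle.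

Now walk the path. Two conventions come in at this point: unless something else is named, an energy here is an electronic energy at B3LYP-D3(BJ)/def2-SVP in the gas phase, and a barrier is counted from the minimum at the reactant end of the path; and by bond order is meant the Wiberg bond order in the IAO basis, by charge the IAO charge.

Where do N2 and C9 stand at the start of the stretch? The calculation finds that 1% into the stretch of the path in which the bonds change, the electronic energy at B3LYP-D3(BJ)/def2-SVP in the gas phase stands at 16.3 kcal/mol above the minimum at the reactant end of the path; C9-N2 is 2.44 Å long (bond order 0.12).

Keep your eye on that same pair of atoms, and go to the top of the path. How high is it? The calculation gives a barrier of 31.2 kcal/mol in electronic energy above the minimum at the reactant end of the path at B3LYP-D3(BJ)/def2-SVP in the gas phase. On the same geometry it also gives a barrier of 31.7 kcal/mol in electronic energy above the minimum at the reactant end of the path at ωB97M-V/def2-TZVP//B3LYP-D3(BJ)/def2-SVP in the gas phase. On the height, the blind forecast of 40.0 kcal/mol for the barrier in electronic energy above the minimum at the reactant end of the path at B3LYP-D3(BJ)/def2-SVP in the gas phase came out 8.8 kcal/mol too high.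

Where along the stretch does that top lie? By the calculation, the transition state comes at 54% of the stretch of the path in which the bonds change, and C9-N2 reaches half of its change at 56% of that stretch. On the position, the blind forecast that the transition state would be late does not hold: judged by how far the bond changes have come, the transition state is central.

Do the four bonds change in a single sweep or in separate episodes? On that question, the forecast that the path would run in one stage holds: along the path the bonds change in one stage.

Last, look at the ring once the stretch is over, again at N2 and C9. The calculation finds that 100% into the stretch of the path in which the bonds change, the electronic energy at B3LYP-D3(BJ)/def2-SVP in the gas phase stands at 19.2 kcal/mol above the minimum at the reactant end of the path; C9-N2 is 1.57 Å long (bond order 0.86).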